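`C[C@:8]1([CH:4]=O)[CH:6]=[CH:3][CH:2]=[C:5]1c1ccc([N+](=O)[O-])cc1`

A: Start with the drawing. Both reactants are built on a five-membered carbon ring. C8 carries a methyl group and the formyl group, whose carbon is C4. C5 carries the 4-nitrophenyl group in `C[C@:8]1([CH:4]=O)[CH:6]=[CH:3][CH:2]=[C:5]1c1ccc([N+](=O)[O-])cc1` and the cyclopentyl group in `C[C@@]1(C=O)C=CC=C1C1CCCC1`.

B: And what has to happen to them?

A: The formyl group moves across the ring: C4-C5 forms and C4-C8 breaks. C8-C6 and C2-C3 rise to double bonds, while C5-C2 and C3-C6 drop to single bonds.

B: The one change then sits on C5, an atom that gains a bond. What would one expect from the structures alone?

A: The forecaster reasoned that the 4-nitrophenyl group would be conjugated with the ring diene in the reactant. It reasoned that the arriving formyl group would twist that aryl group out of conjugation at C5. It thought that part of the conjugation energy would be paid back along the way. The forecaster thought that the nitro group would drain density from the diene and would weaken the bonding at C5. It judged that the cyclopentyl group would offer none of this. The forecaster expected the cyclopentyl member to have the lower barrier and guessed a size for the gap.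

B: Barriers are counted from the reactant at its lowest located minimum; unless something else is named they are given in electronic energy, in the gas phase, at ωB97M-V/def2-TZVP//B3LYP-D3(BJ)/def2-SVP. The blind forecast that the cyclopentyl member would have the lower barrier holds: the barrier in electronic energy above the reactant at its lowest located minimum at ωB97M-V/def2-TZVP//B3LYP-D3(BJ)/def2-SVP in the gas phase for the 4-nitrophenyl member, 16.7 kcal/mol, is higher than that for the cyclopentyl member, 14.3 kcal/mol. On the size, the blind forecast of 2.0 kcal/mol for the gap by which the cyclopentyl member would lie below the other, both barriers taken in electronic energy above the reactant at its lowest located minimum at ωB97M-V/def2-TZVP//B3LYP-D3(BJ)/def2-SVP in the gas phase, came out 0.4 kcal/mol too small, which counts as a hit.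

A: Going from one member to the other, the barrier in electronic energy above the reactant at its lowest located minimum at ωB97M-V/def2-TZVP//B3LYP-D3(BJ)/def2-SVP in the gas phase of the 4-nitrophenyl member lies 2.4 kcal/mol above that of the cyclopentyl member.

B: The varied group stands on C5, the atom that receives C4. How does C4-C5 look at the transition state of each member?

A: For the bonds, by bond order is meant the Wiberg bond order in the IAO basis, at B3LYP-D3(BJ)/def2-SVP. The two members are about the same in the C4-C5 distance and the share of its change in bond order that C4-C5 has made, all at the transition state.

B: Then the bond that breaks at C8, the carbon with the methyl group. Where does C4-C8 stand?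

A: C4-C8 at the transition state of the cyclopentyl member, 1.86 Å, is shorter than that bond at the transition state of the 4-nitrophenyl member, 1.92 Å, and the share of its change in bond order that C4-C8 has made at the transition state of the cyclopentyl member, 52%, is smaller than that at the transition state of the 4-nitrophenyl member, 59%.

B: Where does the transition state lie along the step?

A: The transition state is central in both members.

B: And where does each step end?

A: The reaction energy in electronic energy between the separate, relaxed molecules of the two sides at ωB97M-V/def2-TZVP//B3LYP-D3(BJ)/def2-SVP in the gas phase for the 4-nitrophenyl member, 3.5 kcal/mol, is higher than that for the cyclopentyl member, -1.0 kcal/mol.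

B: What about the barriers at the level of the geometries?

A: There, the barrier in electronic energy above the reactant at its lowest located minimum at B3LYP-D3(BJ)/def2-SVP in the gas phase for the 4-nitrophenyl member, 17.5 kcal/mol, is higher than that for the cyclopentyl member, 13.8 kcal/mol.

B: Does the C4-C8 distance at the transition state go along with the barrier here?

A: In this pair the lower barrier in electronic energy above the reactant at its lowest located minimum at ωB97M-V/def2-TZVP//B3LYP-D3(BJ)/def2-SVP in the gas phase goes with the shorter C4-C8 distance at the transition state.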